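`[Pd+:6](<-[OH:4][B-:5](O)([c:2]1cccs1)O)([c:3]1csc(-c2c(C(=O)NCc3ccncc3)cccc2)n1)<-[P:1](C1CCCCC1)(C1CCCCC1)C1CCCCC1`

Palladium Pd6 carries a thiazole ring through C3, a phosphorus donor P1, and an oxygen O4 attached to boron B5, which also holds two hydroxyl groups and a thiophene ring through C2: `[Pd+:6](<-[OH:4][B-:5](O)([c:2]1cccs1)O)([c:3]1csc(-c2c(C(=O)NCc3ccncc3)cccc2)n1)<-[P:1](C1CCCCC1)(C1CCCCC1)C1CCCCC1>>[Pd:6](<-[OH:4][B:5](O)O)([c:3]1csc(n1)-c1ccccc1C(NCc1ccncc1)=O)([c:2]1sccc1)<-[P:1](C1CCCCC1)(C1CCCCC1)C1CCCCC1`. As drawn, the step is a transmetalation from a bound boronate. The thiazole bears, at the carbon between its sulfur and its nitrogen, a phenyl ring with an amide, whose nitrogen leads through a methylene group to a pyridine ring, and this arm stays intact across the step. The source of energies and geometries is a neural network potential, OrbMol v2. P1 belongs to tricyclohexylphosphine. The group that travels is the thiophene ring, which leaves boron for the metal. Pd6-C2 forms and C2-B5 breaks. In the drawing of the end, O4 still sits on Pd6, and B5 holds oxygens alone.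

The drawing leaves several matters open. Does the thiophene ring wait at a distance from the metal before the step begins? C2 already touches Pd6 at the start, though the drawing shows no bond between the two. Pd6-C2 moves from 2.35 Å in the starting form to 2.17 Å at the top of the barrier and to 2.05 Å in the final form. C2-B5 is 1.65 Å in the starting form and 2.06 Å at the top of the barrier. How do the groups on the metal arrange themselves as the ring crosses? At the top of the barrier the four atoms on Pd6 pair off, C2 across from P1 and O4 across from C3. What becomes of the geometry at boron as the ring departs? The total of the angles between the oxygens at B5 moves from 331° through 344° at the top of the barrier to 360°. In the starting form B5-O4 is 1.54 Å, at the top of the barrier 1.46 Å, in the final form 1.40 Å. What happens to the remaining contacts of the metal? Pd6-C3 is 1.97 Å at all three points. In the starting form Pd6-O4 is 2.14 Å, at the top of the barrier 2.16 Å. The potential approximates ωB97M-V in def2-TZVPD. Pd6-P1 comes to 2.31 Å at the top of the barrier, against 2.26 Å in the starting form and 2.38 Å in the final form.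

The energies come last. Gas-phase electronic energy is meant, measured from the starting minimum. The passage from the starting form to the final form crosses a 12.0 kcal/mol barrier. The path was traced from one initial conformer. End minus start is 0.6 kcal/mol, too little to call one the lower. Only this one step of the cycle was calculated.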